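At the reactant end of the path, before any bond has started to change, there are two separate molecules, and the step runs from them to one product: `C=C[C:1]([CH:5]=[CH2:6])=[O:3].C1C[CH:4]=[CH:2]O1>>C=C[C:1]1=[CH:5][CH2:6][C@H:2]2OCC[C@H:4]2[O:3]1`. The step drawn here, read from left to right, is a hetero-Diels-Alder reaction of a heterodiene with an alkene.

The first molecule is a ketone with two vinyl groups on its carbonyl carbon, C1. The carbonyl oxygen is O3. In one vinyl group, C5 is bonded to C1 and C6 is the terminal methylene carbon. The other vinyl group carries no label and is a substituent on C1. Read along the chain, O3, C1, C5 and C6 make up the heterodiene: a carbon-oxygen double bond, a single bond and a carbon-carbon double bond. Its two ends are O3 and C6. C5 bears one hydrogen, and C6 bears two.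

The second molecule is a ring of five atoms: one oxygen, two methylene carbons and the alkene carbons C2 and C4. Each alkene carbon bears one hydrogen. C2 is bonded to the ring oxygen, and C4 is bonded to a ring methylene carbon.

Two bonds form in this step, and each joins an end of the heterodiene to an alkene carbon. C6-C2 forms at the alkene carbon that bears the ring oxygen. O3-C4 forms at the alkene carbon that bears the ring methylene group. No bond breaks, and four bonds change order. C1-O3 drops to a single bond. C6-C5 drops to a single bond. C5-C1 rises to a double bond. C2-C4 drops to a single bond.

The product holds a new ring of six atoms, which runs through O3, C1, C5, C6, C2 and C4. This ring shares the bond between C2 and C4 with the original ring of five atoms. O3 now has two carbon neighbours, C1 and C4. C2 and C4 are drawn as stereocentres, each still bearing its hydrogen. The unlabelled vinyl group stays on C1 and now stands next to the double bond between C1 and C5.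

At the saddle point the reacting atoms form a ring of six atoms, and the shape of the transition state is endo.

At B3LYP-D3(BJ)/def2-SVP in the gas phase: electronic energies, counted from the complex of the two partners; a bond's progress is the share made of its change in Wiberg bond order between the path's two ends. 24.6 kcal/mol is the barrier, -25.4 kcal/mol the reaction energy. The saddle point has C6-C2 at 2.06 Å (bond order 0.43) and O3-C4 at 2.14 Å (bond order 0.30). 38%: so far, on the mean, the two forming bonds have come at the saddle point; over 165 steps of the class, computed alike, the median is 35%, and the middle eight tenths run from 28% to 42%: this step lies inside that span. These steps split at their median reaction energy, -29.0 kcal/mol: the more downhill half has its saddle points at a median of 30%, the other half at 39%: in this class the bonds have come less far at the saddle points of the more downhill steps; this step is of the less downhill half. Beside two other classes computed alike, from the most downhill on, each with its median reaction energy and the median of how far the bonds have come at its saddle points: 223 steps of the kind a 1,3-dipolar cycloaddition of a nitrone to an alkyne: -43.3 kcal/mol, 31%; this step's own class, 165 steps: -29.0 kcal/mol, 35%; 34 steps of the kind a Nazarov cyclisation: -2.8 kcal/mol, 45%. Over the steps of this step's class the bond in C6-C2's place is the further along at the saddle point in 63 of every 100, the one in O3-C4's place in 0; in 37 the two are level or no call can be made; for this step no call can be made. In this step's class the bonds have come within 7 points of the class's median in eight of ten or more of the steps: so much to allow for on a next step of the class; less far the more downhill that next step is.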